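The drawn reaction, `C/[N+:5]([CH2-:2])=[CH:7]\[C:9](C)=O.FC(F)[C:3]#[CH:1]>>C[N:5]1[CH2:2][C:3](C(F)F)=[CH:1][C@H:7]1[C:9](C)=O`, puts a methyl group on N5, which bears the formal positive charge. N5 stands between two carbons. C2 is a methylene end with two hydrogens and the formal negative charge. C7 is joined to N5 by a double bond and carries one hydrogen and an acetyl group, whose carbonyl carbon is C9. C9 bears the carbonyl oxygen and a methyl group. On the other partner, C1 and C3 are the two ends of a triple bond: C1 carries one hydrogen, C3 a difluoromethyl group with its two fluorine atoms. Each molecule offers two reacting carbons: C2 and C7 on one, C1 and C3 on the other.

The step drawn here, read from left to right, is a 1,3-dipolar cycloaddition of an azomethine ylide to an alkyne.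

Two bonds form in it, C7-C1 and C2-C3. The carbon with the acetyl group meets the carbon with the hydrogen, and the methylene end meets the carbon with the difluoromethyl group. The product has a five-membered ring. Going round it, the atoms are N5, C2, C3, C1 and C7. C1 and C3 are joined there by a double bond, and the N5-C7 double bond has become a single bond. The methyl group stays on N5, the difluoromethyl group on C3 and the acetyl group on C7, which is now a stereocentre. The formal charges on N5 and C2 are gone.

Now to the calculation. Unless something else is named, an energy here is an electronic energy at B3LYP-D3(BJ)/def2-SVP in the gas phase and a barrier is counted from the complex of the two partners. By bond order is meant the Wiberg bond order in the IAO basis, by charge the IAO charge.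

How wide are the gaps between C7 and C1 and between C2 and C3 at the near end of the stretch in which the bonds change? At 1% of the stretch of the path in which the bonds change, the electronic energy at B3LYP-D3(BJ)/def2-SVP in the gas phase is 3.5 kcal/mol above the complex of the two partners, with C7-C1 at 2.80 Å (bond order 0.06), C2-C3 at 2.88 Å (0.05).

Where does the transition state lie? 35% of the stretch of the path in which the bonds change lies before the transition state. And how does it stand by bond order? The two forming bonds have made 22% of their change in bond order at the transition state, on average: by that measure (under 40% early, over 60% late) it is early; where it lies on the way, in per cent of the stretch, is another measure. Its shape is s-cis: the oxygen of the non-reacting carbonyl group on C7 is on the same side of its bond to C7 as the double bond from C7 to N5.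

How high is the transition state? The calculation finds a barrier that comes to 6.6 kcal/mol in electronic energy above the complex of the two partners at B3LYP-D3(BJ)/def2-SVP in the gas phase. Beside it stands a barrier that comes to 6.5 kcal/mol in electronic energy above the complex of the two partners at ωB97M-V/def2-TZVP//B3LYP-D3(BJ)/def2-SVP in the gas phase. The path has a single stage.

What lengths and bond orders do C7-C1 and C2-C3 reach at the close of that stretch? At 98% of the stretch of the path in which the bonds change, the electronic energy at B3LYP-D3(BJ)/def2-SVP in the gas phase is 44.3 kcal/mol below the complex of the two partners, with C7-C1 at 1.62 Å (bond order 0.94), C2-C3 at 1.55 Å (0.96).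

From the point at 98% of that stretch the energy has 21.2 kcal/mol yet to fall to the minimum at the product end of the path. The calculation gives a -65.5 kcal/mol reaction energy in electronic energy between the minima at the two ends of the path at B3LYP-D3(BJ)/def2-SVP in the gas phase.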